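`FC(F)(F)c1ccc([N:4]=[N+:6]=[N-:1])cc1.c1coc([C:8]#[CH:7])c1`

What happens to the barrier of this azide and alkyne cycloaddition when the group on N4 is swapped?

Let us begin with the drawings. The 4-(trifluoromethyl)phenyl member runs `FC(F)(F)c1ccc([N:4]=[N+:6]=[N-:1])cc1.c1coc([C:8]#[CH:7])c1>>FC(F)(F)c1ccc(-[n:4]2[n:6][n:1][cH:7][c:8]2-c2ccco2)cc1`, and the cyanomethyl member runs `N#CC[N:4]=[N+:6]=[N-:1].c1coc([C:8]#[CH:7])c1>>N#CC[n:4]1[n:6][n:1][cH:7][c:8]1-c1ccco1`. In both, the alkyne `[CH:7]#[C:8]c1ccco1` carries a furan ring on C8, and C7 bears a hydrogen. Two bonds form, N4-C8 and N1-C7. The product is a triazole, a ring of five atoms. N4 carries the one group that differs: an aryl ring in one member, a methylene arm with a cyano group in the other. The change sits directly on a reacting atom.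

From the structures alone, the forecaster reasoned that the furan alkyne would give electron density to the azide. The forecaster reasoned that the aryl ring would conjugate with the azide and make it cheaper to bend. It also expected the trifluoromethyl group to pull density from that ring. The cyano group should withdraw inductively, but the forecaster expected no conjugation from that arm. The forecaster concluded that the 4-(trifluoromethyl)phenyl member would have the lower barrier and put a figure on the gap.

Energies come next: energies are given in electronic energy at ωB97M-V/def2-TZVP//B3LYP-D3(BJ)/def2-SVP in the gas phase and a barrier is counted from the complex of the two partners, unless something else is named. The blind forecast that the 4-(trifluoromethyl)phenyl member would have the lower barrier does not hold: the barrier in electronic energy above the complex of the two partners at ωB97M-V/def2-TZVP//B3LYP-D3(BJ)/def2-SVP in the gas phase for the 4-(trifluoromethyl)phenyl member, 25.9 kcal/mol, is higher than that for the cyanomethyl member, 23.0 kcal/mol. On the size of the gap, the blind forecast of 2.5 kcal/mol for the gap by which the 4-(trifluoromethyl)phenyl member would lie below the other, both barriers taken in electronic energy above the complex of the two partners at ωB97M-V/def2-TZVP//B3LYP-D3(BJ)/def2-SVP in the gas phase, came out 5.4 kcal/mol too large. Side by side, the barrier in electronic energy above the complex of the two partners at ωB97M-V/def2-TZVP//B3LYP-D3(BJ)/def2-SVP in the gas phase of the 4-(trifluoromethyl)phenyl member lies 2.9 kcal/mol above that of the cyanomethyl member.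

Now look at each transition state, beginning with N4-C8, the bond that forms on the atom carrying the group, and then N1-C7. The charges are IAO charges and the bond orders are of Wiberg's kind, in the IAO basis, at B3LYP-D3(BJ)/def2-SVP. In the calculation, the transition state is early in both members. Across the pair, the two members are about the same in the share of its change in bond order that N4-C8 has made, the share of its change in bond order that N1-C7 has made, the charge on N4, the charge on N1 and the charge on C8, all at the transition state. Within a single member, at the transition state of the cyanomethyl member, N1-C7 and N4-C8 are about equally far along.

The charge still to look at sits on the alkyne carbon that bears the hydrogen. The computed structures have C7 with a charge of -0.18 e at the transition state of the 4-(trifluoromethyl)phenyl member, beside C7 with a charge of -0.20 e at the transition state of the cyanomethyl member.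

At the end of the path, the reaction energy in electronic energy between the minima at the two ends of the path at ωB97M-V/def2-TZVP//B3LYP-D3(BJ)/def2-SVP in the gas phase for the cyanomethyl member, -68.9 kcal/mol, is lower than that for the 4-(trifluoromethyl)phenyl member, -63.4 kcal/mol.

One further pair of barriers closes the comparison. The cyanomethyl member has a barrier for the cyanomethyl member of 18.5 kcal/mol in electronic energy above the complex of the two partners at B3LYP-D3(BJ)/def2-SVP in the gas phase. The 4-(trifluoromethyl)phenyl member has a barrier for the 4-(trifluoromethyl)phenyl member of 21.9 kcal/mol in electronic energy above the complex of the two partners at B3LYP-D3(BJ)/def2-SVP in the gas phase.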